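Question: which bonds form and break when the amine oxide below turns into its isomer, and how is the reaction energy of that step corrected? The step, with its reacting atoms labelled, is `C[N+:3](C)([C@@H:6](c1ccoc1)[CH:7]=[CH2:2])[O-:1]>>C[N:3](C)[O:1][CH2:2]/[CH:7]=[CH:6]\c1ccoc1`. The step drawn here, read from left to right, is a [2,3]-Meisenheimer rearrangement of an allylic amine oxide. On the left, N3 carries two methyl groups and a formal positive charge, and O1, bonded to N3, carries a formal negative charge. C6, also bonded to N3, is a stereocentre bearing one hydrogen and a furan ring. Next to C6 stands C7, a vinyl carbon whose double bond ends in the methylene carbon C2. The five atoms O1, N3, C6, C7 and C2 make up an unbranched chain in that order, with O1 and C2 at its two ends. The molecule on the right is a neutral hydroxylamine ether built from the same atoms. In the step, C2-O1 forms and joins the two ends of the chain. C6-N3 breaks, and neither formal charge remains in the drawing of the product. C7-C6 rises to a double bond, and C2-C7 drops to a single bond. C6 is an alkene carbon on the right and no longer a stereocentre. The new double bond is drawn cis, with the furan ring and C2 on the same side.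

The geometries, the harmonic frequencies and the energies all come from one level, B3LYP-D3(BJ)/def2-SVP in the gas phase; both reaction energies are differences between the reactant and the product, each at its lowest located minimum, product side less reactant side; the class is one in which one molecule becomes another. A correction of +0.1 kcal/mol leads from this step's reaction energy of -17.2 kcal/mol in electronic energy to -17.1 kcal/mol with zero-point energy. With the count of molecules unchanged no vibration is won from free motion or lost to it; each vibration holds zero-point energy even at absolute zero, and the correction comes from how stiff the vibrations are on either side. Over all 17,607 computed steps in which one molecule becomes another, whatever their class, none larger than 26 non-hydrogen atoms, the median of the corrections is 0.0 kcal/mol and four in five fall between -0.9 kcal/mol and +1.9 kcal/mol; a step of an unknown class can go by the rule by the count of molecules: its electronic reaction energy alone, with a margin of 1.9 kcal/mol. In this one class 91 steps are counted: median correction -0.6 kcal/mol, four fifths of them between -1.0 kcal/mol and -0.1 kcal/mol; this step lies over that range. To estimate the reaction energy with zero-point energy of a further step of this class, take 0.6 kcal/mol off its electronic reaction energy and allow a margin of 0.5 kcal/mol, and at least four in five of the counted corrections lie that near the median; a margin here is on the correction alone, not on the reaction energy's own accuracy; 0.5 kcal/mol on a median correction of 0.6 kcal/mol: more than half: what the class adds for a further step is the direction of the correction more than a number. On this step the rule by the count of molecules adds nothing: -17.2 kcal/mol against -17.1 kcal/mol computed, 0.1 kcal/mol apart, inside the count's margin of 1.9 kcal/mol. The class's rule yields -17.2 kcal/mol less 0.6 kcal/mol, that is -17.8 kcal/mol, and leaves 0.7 kcal/mol to the computed -17.1 kcal/mol: outside the class's margin of 0.5 kcal/mol; here the rule by the count of molecules comes nearer.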